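We begin at the reactant end of the path, before any bond has started to change, where the step as drawn runs `CC(C)/[CH:5]=[S+:7]/[O-:8].C[CH:6]=[CH2:4]>>CC(C)[C@H:5]1[S:7][O:8][C@@H:6](C)[CH2:4]1`. As drawn, from left to right, this step is a 1,3-dipolar cycloaddition of a sulfine (a thiocarbonyl oxide) to an alkene.

What stands at this end? Two molecules. The sulfine `CC(C)/[CH:5]=[S+:7]/[O-:8]` contains a chain of three atoms, C5, S7 and O8. C5 is doubly bonded to S7, and S7 is singly bonded to O8, with a formal positive charge on S7 and a formal negative charge on O8. The alkene `C[CH:6]=[CH2:4]` is propene, and its double bond joins C4 and C6.

Which groups stand on the reacting atoms? C5 carries one hydrogen and an isopropyl group. C4 is a methylene end with two hydrogens. C6 carries one hydrogen and a methyl group. S7 and O8 carry no substituent: S7 is bonded only to C5 and O8, and O8 only to S7. The three-atom chain thus has its one substituent at the carbon end, and the alkene has its one substituent on C6.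

Which new bonds does the drawing demand? Two bonds form. C5-C4 is a new bond, joining the carbon end of the sulfine to the methylene end of propene. O8-C6 is a new bond, joining the oxygen end of the sulfine to the carbon that bears the methyl group. These two links close the chain onto the alkene, so the product has a five-membered ring, with C5, S7, O8, C6 and C4 in turn around it.

What becomes of the bonds already present? None is drawn as broken. C5-S7 drops to a single bond, and C4-C6 drops to a single bond. S7-O8 is drawn as a single bond on both sides. The formal charges on S7 and O8 are gone from the drawn product.

What does the product `CC(C)[C@@H:5]1[CH2:4][C@H:6](C)[O:8][S:7]1` carry? The isopropyl group stays on C5, now a ring carbon bonded to S7 and C4. The methyl group stays on C6, now a ring carbon bonded to O8 and C4. C4 is a ring methylene between these two substituted carbons, and both C5 and C6 are drawn as stereocentres.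

What shape do the reacting atoms take on the way? At the saddle point they form a ring of five atoms, and the arrangement is endo.

Energies are electronic, at B3LYP-D3(BJ)/def2-SVP in the gas phase, counted from the complex of the two partners; how far a bond has come means the share made of its change in Wiberg bond order between the path's two ends. The step has a barrier of 13.4 kcal/mol and a reaction energy of -39.1 kcal/mol. The saddle point has C5-C4 at 2.19 Å (bond order 0.40) and O8-C6 at 2.29 Å (bond order 0.26). 33%: so far, on the mean, the two forming bonds have come at the saddle point; over 299 steps of the class, computed alike, the median is 37%, and the middle eight tenths run from 33% to 39%: this step lies at the lower edge of that span, within a point of its end. Cut in two at their median reaction energy, -30.6 kcal/mol, these steps part so: the more downhill half has its saddle points at a median of 36%, the other half at 38%: in this class the bonds have come less far at the saddle points of the more downhill steps; this step is of the more downhill half. Its class beside two others computed alike, in the order of their median reaction energies; each gives that median and the median of how far the bonds have come at the saddle points: 120 steps of the kind a 1,3-dipolar cycloaddition of an azomethine imine to an alkene: -37.5 kcal/mol, 31%; this step's own class, 299 steps: -30.6 kcal/mol, 37%; 128 steps of the kind a loss of dihydrogen from a five-membered ring (a 1,4-elimination across the ring): +10.1 kcal/mol, 47%. On a next step of this step's class allow for 4 points to either side of the class's median: eight of ten or more of its steps lie within that; less far the more downhill that next step is. The def2-SVP basis is too small for the bonds of oxidised sulfur. On the same geometries the more reliable ωB97M-V/def2-TZVP gives this step a barrier of 21.2 kcal/mol and a reaction energy of -32.8 kcal/mol. At ωB97M-V/def2-TZVP the median reaction energy for this step's class would be about -27 kcal/mol in place of -30.6 kcal/mol.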